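`C/[C:6](C(=O)C(F)(F)F)=[S+:7]\[O-:4].c1coc([C:8]#[CH:1])n1`

The bonds to be made are C6-C8 and O4-C1, as the drawn reaction shows: `C/[C:6](C(=O)C(F)(F)F)=[S+:7]\[O-:4].c1coc([C:8]#[CH:1])n1>>C[C@:6]1(C(=O)C(F)(F)F)[S:7][O:4][CH:1]=[C:8]1c1ncco1`. C6-S7 drops to a single bond, and C8-C1 goes from a triple to a double bond. C6 carries a methyl group and the trifluoroacetyl group, C8 carries the oxazole ring, and C1 carries a hydrogen. S7 and O4 are bonded on both sides of the arrow. In the product, C6, S7, O4, C1 and C8 stand in a ring of five atoms.

The step drawn here, read from left to right, is a 1,3-dipolar cycloaddition of a sulfine (a thiocarbonyl oxide) to an alkyne. This sulfine has two forms, and this step starts from the one with the larger group on carbon across from the oxygen; its barrier and reaction energy count from that form alone.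

What shape do the reacting atoms take at the transition state? They form a ring of five atoms, in the s-cis form: the oxygen of the carbonyl group on C6 stands on the same side of its bond to C6 as the double bond C6-S7.

How high does this saddle point stand, and above what? The level is ωB97M-V/def2-TZVP//B3LYP-D3(BJ)/def2-SVP in the gas phase, the energies are given in electronic energy and a barrier is counted from the separated molecules, unless something else is named. On that footing the step has a 20.0 kcal/mol barrier above the separated molecules, in electronic energy at ωB97M-V/def2-TZVP//B3LYP-D3(BJ)/def2-SVP in the gas phase.

What happens to that height when the count starts once the two molecules have met, at the minimum on the reactant end of the path? The saddle point then carries a 28.9 kcal/mol barrier above the complex of the two partners, in electronic energy at ωB97M-V/def2-TZVP//B3LYP-D3(BJ)/def2-SVP in the gas phase.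

How far apart do the two zeros lie on the level used for the geometries? Counted from the complex of the two partners the barrier in electronic energy at B3LYP-D3(BJ)/def2-SVP in the gas phase is 12.2 kcal/mol higher than counted from the separated molecules. The depth of the complex is no sharp number here: in a double-zeta basis close partners borrow each other's basis functions, and that lowers both the complex and the transition state by a few kcal/mol against the separated molecules.

What becomes of the count from the separated molecules when the geometries stay as they are and only the method for the energy changes? On the geometries optimised at B3LYP-D3(BJ)/def2-SVP, the saddle point's and those of the minima on both sides, the barrier in electronic energy above the separated molecules in the gas phase comes to 9.9 kcal/mol at B3LYP-D3(BJ)/def2-SVP, 19.1 kcal/mol at B3LYP-D3(BJ)/def2-TZVP, 12.3 kcal/mol at M06-2X/6-31G(d), 24.2 kcal/mol at ωB97X-D/def2-TZVP and 20.0 kcal/mol at ωB97M-V/def2-TZVP.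

How far does each of these stand from the level on which the structures were optimised? Each one moves by its own amount. With B3LYP-D3(BJ)/def2-SVP as the reference, B3LYP-D3(BJ)/def2-TZVP//B3LYP-D3(BJ)/def2-SVP gives a barrier, counted from the separated molecules, that is 9.2 kcal/mol higher, in electronic energy in the gas phase. Beside it, with B3LYP-D3(BJ)/def2-SVP as the reference, M06-2X/6-31G(d)//B3LYP-D3(BJ)/def2-SVP gives a barrier, counted from the separated molecules, that is 2.4 kcal/mol higher, in electronic energy in the gas phase. And with B3LYP-D3(BJ)/def2-SVP as the reference, ωB97X-D/def2-TZVP//B3LYP-D3(BJ)/def2-SVP gives a barrier, counted from the separated molecules, that is 14.3 kcal/mol higher, in electronic energy in the gas phase.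

Where does the step lead once the saddle point is passed? It ends at `C[C@:6]1(C(=O)C(F)(F)F)[S:7][O:4][CH:1]=[C:8]1c1ncco1`. The ring there holds the new bonds C6-C8 and O4-C1, and C8 and C1 are joined by a double bond. The step has a reaction energy of -47.6 kcal/mol between the minima at the two ends of the path, in electronic energy at ωB97M-V/def2-TZVP//B3LYP-D3(BJ)/def2-SVP in the gas phase. The path shows a reaction energy of -54.0 kcal/mol between the minima at the two ends of the path, in electronic energy at B3LYP-D3(BJ)/def2-SVP in the gas phase.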